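Look first at what sits on the reacting carbons in `Br/[CH:3]=[CH:4]/[CH:6]=[CH2:5].CC[C:2](C=O)=[CH2:1]>>CC[C@:2]1(C=O)[C@H:3](Br)[CH:4]=[CH:6][CH2:5][CH2:1]1`. Bromine sits on C3, at one end of the four-carbon chain, and the other end, C5, is a bare methylene end. In the second molecule, C2 carries an ethyl group and the formyl group, and C1 is a methylene end. As drawn, from left to right, this step is a Diels-Alder reaction. C5-C1 and C3-C2 form, and a six-membered ring closes. C4-C3, C5-C6 and C1-C2 drop to single bonds, while C6-C4 rises to a double bond. The transition state in the calculation is exo, with the formyl group s-cis to the C1-C2 double bond, and its reacting atoms form a ring of six atoms.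

The forecaster reasoned that the aldehyde group should pull electron density out of the C1-C2 double bond and lower the barrier. It expected a price for bringing the future quaternary C2 up to the bromine-bearing C3. The barrier should then sit somewhat above that of a parent diene with acrolein. Turning two pi bonds into two sigma bonds should pay well in energy. It expected part of that gain to be lost at the new quaternary center next to the bromine-bearing carbon. It expected a further loss from the aldehyde giving up conjugation with its former double bond.

To put the numbers on one footing, energies are given in electronic energy at ωB97M-V/def2-TZVP//B3LYP-D3(BJ)/def2-SVP in the gas phase and a barrier is counted from the separated molecules, unless something else is named. For this saddle point the calculation gives an 18.7 kcal/mol barrier in electronic energy above the separated molecules at ωB97M-V/def2-TZVP//B3LYP-D3(BJ)/def2-SVP in the gas phase. The blind forecast of 22.0 kcal/mol for the barrier in electronic energy above the separated molecules at ωB97M-V/def2-TZVP//B3LYP-D3(BJ)/def2-SVP in the gas phase was 3.3 kcal/mol too high.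

Now the kind of energy. Zero-point energy brings a 20.5 kcal/mol barrier in electronic energy with zero-point energy above the separated molecules at ωB97M-V/def2-TZVP//B3LYP-D3(BJ)/def2-SVP in the gas phase. The enthalpy of activation is the heat content of the saddle point minus that of the separated molecules, taken at constant pressure with vibrations and thermal motion counted. Enthalpy gives a 19.7 kcal/mol barrier in enthalpy above the separated molecules at ωB97M-V/def2-TZVP//B3LYP-D3(BJ)/def2-SVP in the gas phase. Free energy brings a 33.7 kcal/mol barrier in free energy (harmonic, 1 atm) above the separated molecules at ωB97M-V/def2-TZVP//B3LYP-D3(BJ)/def2-SVP in the gas phase. The treatment of the low modes gives a 34.3 kcal/mol barrier in free energy (low modes after Grimme, 1 atm) above the separated molecules at ωB97M-V/def2-TZVP//B3LYP-D3(BJ)/def2-SVP in the gas phase. The change of standard state gives a 31.8 kcal/mol barrier in free energy (harmonic, 1 M) above the separated molecules at ωB97M-V/def2-TZVP//B3LYP-D3(BJ)/def2-SVP in the gas phase. With both changes in place, the figure is a 32.5 kcal/mol barrier in free energy (low modes after Grimme, 1 M) above the separated molecules at ωB97M-V/def2-TZVP//B3LYP-D3(BJ)/def2-SVP in the gas phase.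

Next, hold the structures fixed and swap the method. Keeping the structures of the saddle point and of the minima on both sides as B3LYP-D3(BJ)/def2-SVP gave them, the barrier in electronic energy above the separated molecules in the gas phase is 10.8 kcal/mol at B3LYP-D3(BJ)/def2-SVP, 10.2 kcal/mol at B3LYP-D3(BJ)/6-31G(d), 9.3 kcal/mol at PBE0-D3(BJ)/def2-SVP, 12.2 kcal/mol at PBE0-D3(BJ)/def2-TZVP and 18.7 kcal/mol at ωB97M-V/def2-TZVP. Set against the method that built the geometries, going from B3LYP-D3(BJ)/def2-SVP to B3LYP-D3(BJ)/6-31G(d)//B3LYP-D3(BJ)/def2-SVP, in electronic energy in the gas phase, moves the barrier, counted from the separated molecules, by 0.6 kcal/mol: the two values count as about the same. In the same comparison, going from B3LYP-D3(BJ)/def2-SVP to PBE0-D3(BJ)/def2-SVP//B3LYP-D3(BJ)/def2-SVP, in electronic energy in the gas phase, lowers the barrier, counted from the separated molecules, by 1.5 kcal/mol. Likewise, going from B3LYP-D3(BJ)/def2-SVP to PBE0-D3(BJ)/def2-TZVP//B3LYP-D3(BJ)/def2-SVP, in electronic energy in the gas phase, raises the barrier, counted from the separated molecules, by 1.4 kcal/mol.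

Solvent comes last. The barrier, counted from the separated molecules, moves by 0.4 kcal/mol on the way from the gas phase into a conductor-like polarizable continuum model of toluene, at B3LYP-D3(BJ)/def2-SVP, in electronic energy: the two values count as about the same, and the barrier, counted from the separated molecules, moves by 0.6 kcal/mol on the way from the gas phase into the SMD (solvation model based on density) continuum model of toluene, at B3LYP-D3(BJ)/def2-SVP, in electronic energy: the two values count as about the same. In the other solvent, the barrier, counted from the separated molecules, moves by 0.7 kcal/mol on the way from the gas phase into a conductor-like polarizable continuum model of acetonitrile, at B3LYP-D3(BJ)/def2-SVP, in electronic energy: the two values count as about the same, and the barrier, counted from the separated molecules, moves by 0.5 kcal/mol on the way from the gas phase into the SMD (solvation model based on density) continuum model of acetonitrile, at B3LYP-D3(BJ)/def2-SVP, in electronic energy: the two values count as about the same.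

That leaves where the step leads. The path closes with a reaction energy of -36.7 kcal/mol in electronic energy between the minima at the two ends of the path at ωB97M-V/def2-TZVP//B3LYP-D3(BJ)/def2-SVP in the gas phase. The geometry's own method has a reaction energy of -32.6 kcal/mol in electronic energy between the minima at the two ends of the path at B3LYP-D3(BJ)/def2-SVP in the gas phase. The separate molecules show a reaction energy of -45.0 kcal/mol in electronic energy between the separate, relaxed molecules of the two sides at ωB97M-V/def2-TZVP//B3LYP-D3(BJ)/def2-SVP in the gas phase. The blind forecast of -36.0 kcal/mol for the reaction energy in electronic energy between the separate, relaxed molecules of the two sides at ωB97M-V/def2-TZVP//B3LYP-D3(BJ)/def2-SVP in the gas phase was 9.0 kcal/mol too high.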